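A: The forecaster thought first of distance. It reasoned that the two carbons giving up a hydrogen would sit at opposite ends of a straight four-carbon chain. It expected the two hydrogens to be out of each other's reach in that shape.

B: What would have to give, in its view?

A: The forecaster reasoned that the chain would have to bend at its two inner carbons to bring the hydrogens within bonding distance. It expected that bending to cost energy and to show up in the barrier.

B: Let me read the drawing myself before you go on. The reactant is `OC[CH2:7][C:9]#[C:1][CH3:5]`. C5 is the methyl carbon on one side of the triple bond between C1 and C9. C7 is the methylene carbon on the other side, and it bears the hydroxymethyl group. The products are `OC[CH:7]=[C:9]=[C:1]=[CH2:5]` and `[H][H]`. C5-H5 breaks, C7-H7 breaks and H5-H7 forms. In the drawn cumulene C5-C1 rises to a double bond, C1-C9 drops to a double bond, and C9-C7 rises to a double bond. At the transition state the reacting atoms H5, C5, C1, C9, C7 and H7 form a ring of six atoms. How did the forecaster get from there to a barrier?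

A: The forecaster argued that two carbon-hydrogen bonds would be traded for one bond between hydrogens. It reasoned that an alkyne would become a cumulene of lesser stability, and it expected the products to lie above the reactant. It thought that the bending of the chain should put the barrier above that cost. It judged that the height should resemble that of other eliminations of dihydrogen from hydrocarbons.

B: And the look of the transition state?

A: The forecaster concluded that a saddle point on such a climb should look like the products. It expected the dihydrogen to be largely formed there and both carbon-hydrogen bonds to be considerably stretched. It guessed a late transition state.

B: Then let us turn to the calculation. The data set of Grambow, Pattanaik and Green reports no path followed down from this saddle point; it checked that the motion of the imaginary mode fits the bonds that change. The saddle point and the energies at ωB97X-D3/def2-TZVP are the set's: electronic energies in the gas phase, each side as the set optimised it, the molecules of a side together as one complex. Ours, at B3LYP-D3(BJ)/def2-SVP on the set's geometries, are the bond orders (Wiberg, IAO basis), the IAO charges and any energy named at that level. Which bond do you want to look at?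

A: The new one between the hydrogens. In the products the optimised structure has an H5-H7 distance of 0.75 Å in the products' complex; the saddle point shows an H5-H7 distance of 0.93 Å at the transition state. On that distance: the forecast of 0.95 Å for H5-H7 was 0.02 Å too long, which counts as a hit.

B: And the carbon-hydrogen bond at C7?

A: The calculation finds a C7-H7 distance of 1.09 Å in the reactant and a C7-H7 distance of 1.62 Å at the transition state. The forecast of 1.65 Å for C7-H7 was 0.03 Å too long, which counts as a hit.

B: How does its partner at C5 compare?

A: C5-H5 at the transition state, 1.61 Å, and C7-H7, 1.62 Å, are about the same. In bond order, the bond order of C5-H5 at the transition state, 0.34, and that of C7-H7, 0.34, are about the same. Over the changing bonds the analysis returns a synchronicity of 0.97 at the transition state.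

B: What of the carbon chain between them?

A: Computed for the three carbon-carbon bonds are C5-C1 with a bond order of 1.50 at the transition state, C1-C9 with a bond order of 2.31 and C9-C7 with a bond order of 1.45.

B: Do the two hydrogens carry charge as they meet?

A: The charge analysis puts 0.16 e on H5 in the reactant and 0.03 e on H5 at the transition state. Its neighbour has 0.15 e on H7 in the reactant and 0.00 e on H7 at the transition state.

B: What does the vibration at the saddle point look like?

A: The structure has a single imaginary frequency of 1369i cm-1.

B: How far have the three forming and breaking bonds come there?

A: The three forming and breaking bonds have made 62% of their change in bond order on average at the transition state. Where the saddle point sits between the two sides: the blind forecast that the transition state would be late holds: the saddle point is late.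

B: Now the energies. What do the products cost?

A: The step comes with a reaction energy of 49.5 kcal/mol. The way back has a reverse barrier of 42.8 kcal/mol above the products' complex.

B: And the forward climb?

A: The computed saddle point stands at a barrier of 92.4 kcal/mol above the reactant. As for the height, the blind forecast of 105.0 kcal/mol for the barrier was 12.6 kcal/mol too high.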